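Which bonds have to change in `CCO[C@H:3]1[CH2:7][C:1](c2ccccc2)=[N:2]1>>CCO/[CH:3]=[N:2]\[C:1](c1ccccc1)=[CH2:7]`? C7-C3 breaks, and that is the one bond lost outright. C7-C1 rises to a double bond, N2-C3 rises to a double bond, and C1-N2 drops to a single bond. No bond forms between atoms that were apart.

The step drawn here, read from left to right, is a four-electron ring opening of a 1-azetine.

The ring of the reactant has four atoms. An ethoxy group sits on C3, which is also bonded to N2 and C7. A phenyl group sits on C1, which is bonded to N2 and C7 as well. C7 carries two hydrogens, and the bond to be broken joins this methylene carbon to the carbon bearing the ethoxy group.

A sceptic wants the geometry before anything else. How long is C7-C3 at the transition state? The optimised ring has C7-C3 measuring 1.57 Å at the reactant end of the path. The saddle point shows C7-C3 measuring 2.16 Å at the transition state. Is that stretched structure a genuine saddle point? It carries a single imaginary frequency of 669i cm-1.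

A length alone leaves the other bonds open, and bond orders are needed for them. Bond orders are Wiberg bond orders in the IAO basis and charges are IAO charges, at B3LYP-D3(BJ)/def2-SVP. How far has the breaking bond travelled? C7-C3 has covered 51% of the way to its product bond order at the transition state, with a bond order of 0.49 for C7-C3. What of the three bonds that only change order? The calculation assigns a bond order of 1.29 for C7-C1, a bond order of 1.28 for N2-C3 and a bond order of 1.48 for C1-N2. Where does this structure stand between the two ends? The saddle point is central, and along the path the bonds change in one stage.

Does charge shift between the two carbons that are parting? The path opens with C7 with a charge of -0.32 e at the reactant end of the path and C3 with a charge of 0.21 e. The saddle point then carries C7 with a charge of -0.42 e at the transition state and C3 with a charge of 0.26 e.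

Only now is the cost worth asking about. How high is the climb? The level is ωB97M-V/def2-TZVP//B3LYP-D3(BJ)/def2-SVP in the gas phase and the energies are given in electronic energy, unless something else is named; a barrier is counted from the reactant at its lowest located minimum. The calculation puts the climb at a 41.6 kcal/mol barrier in electronic energy above the reactant at its lowest located minimum at ωB97M-V/def2-TZVP//B3LYP-D3(BJ)/def2-SVP in the gas phase. And where does the step end? Its balance is a -3.5 kcal/mol reaction energy in electronic energy between the separate, relaxed molecules of the two sides at ωB97M-V/def2-TZVP//B3LYP-D3(BJ)/def2-SVP in the gas phase.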